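The structures in `O=c1o[cH:4][cH:1][cH:2][cH:9]1.C1CC1[CH:3]=[CH2:8]>>O=C1O[C@H:4]2[CH:1]=[CH:2][C@@H:9]1[CH2:8][C@H:3]2C1CC1` place the ring oxygen on C4, the lactone carbonyl carbon on C9 and a cyclopropyl group on C3. As drawn, from left to right, this step is a Diels-Alder reaction of a 2-pyrone with an alkene. The pyrone ring holds C4, C1, C2 and C9 in a row, joined at its ends through the ring oxygen and the carbonyl carbon, and each of these four carbons carries one hydrogen. The alkene is C8-C3, with two hydrogens on C8 and one on C3. Two bonds form: C9-C8 and C4-C3. C8-C3 drops to a single bond, as do C9-C2 and C1-C4, while C2-C1 rises to a double bond. New in the product is a six-membered carbocycle of C4, C1, C2, C9, C8 and C3, bridged across C4 and C9 by the ring oxygen and the carbonyl carbon. C4 now bears the ring oxygen and C3, C9 bears the carbonyl carbon and C8, C3 bears the cyclopropyl group and C4, and C8 is a ring methylene between C9 and C3. C4, C9 and C3 are drawn as stereocentres. Geometries from B3LYP-D3(BJ)/def2-SVP; on them electronic energies in the gas phase, barriers from the separated molecules. This step's barrier reads 17.6 kcal/mol at B3LYP-D3(BJ)/def2-SVP and 21.5 kcal/mol at ωB97M-V/def2-TZVP, a move by +3.9 kcal/mol. Of its class 180 steps are computed alike: for them that move has a median of +4.7 kcal/mol, and eight of ten lie between +3.9 kcal/mol and +6.2 kcal/mol: this step lies at the lower edge of that span. For a next step computed alike expect the barrier at ωB97M-V/def2-TZVP within 1.5 kcal/mol of its barrier at B3LYP-D3(BJ)/def2-SVP plus the class's median: the sum lay that near in eight of ten or more of the steps counted. With nothing added this step's barriers at B3LYP-D3(BJ)/def2-SVP and at ωB97M-V/def2-TZVP lie 3.9 kcal/mol apart; the sum with the median, 22.3 kcal/mol, is 0.8 kcal/mol off, within the allowance. This step is itself among the 180 steps counted.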